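Which bonds have to be made and broken in `O=[C:9]([N:1]=[N+:6]=[N-:2])[CH:8]1CC1>>[N:2]#[N:6].O=[C:9]=[N:1][CH:8]1CC1`, and what barrier do I allow for?

One bond has to be made, C8-N1, and two have to be broken, C8-C9 and N1-N6. The step drawn here, read from left to right, is a Curtius rearrangement.

Start with the left side, a single molecule, the acyl azide `[N-:2]=[N+:6]=[N:1][C:9](=O)[CH:8]1CC1`. Its carbonyl carbon C9 has three neighbours: the oxygen, held by a double bond; the ring carbon C8, held by a single bond; and N1, also held by a single bond. C8 belongs to a cyclopropane ring, a three-membered ring made of C8 and two methylene carbons, and it bears one hydrogen. The azide chain runs from N1 through N6 to N2. N1 is drawn with a double bond to N6, N6 carries a formal positive charge, and the end atom N2 carries a formal negative charge.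

Now read the changes in that chain and around C9. C8-C9 breaks, and C8-N1 forms, so the cyclopropyl group passes from carbon to nitrogen with its ring and its hydrogen untouched. In the same step N1-N6 breaks. C9-N1 rises to a double bond, which gives C9 two double bonds, one to the oxygen and one to N1, in the isocyanate `O=C=NC1CC1`. N6-N2, drawn as a double bond in the azide, is a triple bond in the departing molecule of nitrogen, `N#N`. Both products are drawn with no formal charges.

Geometries from B3LYP-D3(BJ)/def2-SVP; on them electronic energies in the gas phase, barriers from the reactant at its lowest located minimum.

41.4 kcal/mol at B3LYP/def2-SVP, 41.6 kcal/mol at B3LYP-D3(BJ)/def2-SVP: this step's barrier moves by +0.2 kcal/mol between the two.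

The class's own record, 203 steps computed alike: a median move of +0.3 kcal/mol, eight of ten from -0.2 kcal/mol to +0.6 kcal/mol: this step lies inside that span.

A small median move, +0.3 kcal/mol: on a next step of this class computed alike allow for 0.5 kcal/mol around the barrier at B3LYP/def2-SVP with the median added: so near the sum came to the barrier at B3LYP-D3(BJ)/def2-SVP in eight of ten or more of these steps.

Tried on this step: 41.7 kcal/mol expected, 41.6 kcal/mol found at B3LYP-D3(BJ)/def2-SVP: off by 0.1 kcal/mol, inside the allowance. This step's barrier is better taken from ωB97M-V/def2-TZVP, which on the same geometries gives 32.8 kcal/mol.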